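Which bonds have to be made and broken in `c1ccc(/[CH:8]=[CH:5]/[CH2:9][SiH3:6])cc1>>c1ccc([C@H:8]([SiH3:6])[CH:5]=[CH2:9])cc1`? As drawn, from left to right, this step is a 1,3-silyl shift of an allylsilane. Si6-C8 is the bond to be made and Si6-C9 the bond to be broken, so the silicon atom changes its carbon partner within the three-carbon chain of C8, C5 and C9.

What sits at these atoms in the reactant? Si6 belongs to a silyl group: it bears three hydrogens, and its one carbon neighbour is C9. C9 is a methylene carbon with two hydrogens and is joined to C5. C5 bears one hydrogen and is double-bonded to C8. C8 bears one hydrogen and a phenyl ring. As drawn, the phenyl ring and C9 stand trans across that double bond.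

What becomes of the carbon chain? C5-C8 drops to a single bond, and C5-C9 rises to a double bond. The three carbons stay joined in their original sequence, with C5 in the middle. The phenyl ring takes no part in the bonds that change.

What is new in the product? C8 now bears the silyl group, the phenyl ring, a vinyl group made up of C5 and C9, and one hydrogen. These four different groups make C8 a stereocentre, drawn as a single enantiomer. C9 is now a methylene end of the new double bond. Both structures are neutral and hold the same atoms, and no second molecule enters the step.

The geometries come from B3LYP-D3(BJ)/def2-SVP; the barriers, electronic energies in the gas phase, count from the reactant at its lowest located minimum. This step's barrier reads 48.2 kcal/mol at B3LYP-D3(BJ)/def2-SVP and 47.3 kcal/mol at ωB97M-V/def2-TZVP, a move by -0.9 kcal/mol. That move has a median of -1.5 kcal/mol in its class (138 steps computed alike) and runs from -2.7 kcal/mol to 0.0 kcal/mol in eight of ten: this step lies inside that span. The barrier at B3LYP-D3(BJ)/def2-SVP with the class's median added came within 1.5 kcal/mol of the barrier at ωB97M-V/def2-TZVP in eight of ten or more of these steps: allow for as much on a next step of the class. For this step the sum is 46.7 kcal/mol and the barrier at ωB97M-V/def2-TZVP 47.3 kcal/mol: 0.6 kcal/mol apart, within the allowance; taken as it is, the barrier at B3LYP-D3(BJ)/def2-SVP misses that at ωB97M-V/def2-TZVP by 0.9 kcal/mol; this step is itself among the 138 steps counted.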